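How can this furan and this imine join, which bonds does each way make, and how high is each barrier?

Let us begin with the drawings. The furan `CO[c:3]1o[cH:5][cH:9][cH:7]1` carries a methoxy group on C3, and C3 stands next to the ring oxygen. The other neighbour of that oxygen is C5, which bears a hydrogen. C3 is bonded on to C7, C5 is bonded on to C9, and C9 and C7 are joined to each other. The imine `C/[N:1]=[CH:8]/c1cccnc1` has a methyl group on N1 and a pyridine ring on C8, and C8 also bears a hydrogen. The reacting ends are C3 and C5 on one partner, C8 and N1 on the other.

Two bonds form on every path, and the ends can be paired in two ways. The meta pairing, drawn here for the endo case, is `CO[c:3]1o[cH:5][cH:9][cH:7]1.C/[N:1]=[CH:8]/c1cccnc1>>CO[C@@:3]12O[C@@H:5]([CH:9]=[CH:7]1)[C@@H:8](c1cccnc1)[N:1]2C`: C5-C8 forms and C3-N1 forms. The ortho pairing, again for the endo case, is `CO[c:3]1o[cH:5][cH:9][cH:7]1.C/[N:1]=[CH:8]/c1cccnc1>>CO[C@@:3]12O[C@@H:5]([CH:9]=[CH:7]1)[N:1](C)[C@H:8]2c1cccnc1`: C3-C8 forms and C5-N1 forms. In the meta products C3 ends up bonded to N1 as well as to the ring oxygen and the methoxy group. Each pairing goes by two names, endo and exo, and the products differ in the configuration at C8: `CO[C@:3]12[CH:7]=[CH:9][C@H:5](O1)[C@@H:8](c1cccnc1)[N:1]2C` for endo meta against `CO[C@:3]12[CH:7]=[CH:9][C@H:5](O1)[C@H:8](c1cccnc1)[N:1]2C` for exo meta, `CO[C@:3]12[CH:7]=[CH:9][C@H:5](O1)[N:1](C)[C@H:8]2c1cccnc1` for endo ortho against `CO[C@:3]12[CH:7]=[CH:9][C@H:5](O1)[N:1](C)[C@@H:8]2c1cccnc1` for exo ortho. On each path C5-C9 drops to a single bond, C7-C3 drops to a single bond, C9-C7 rises to a double bond, and C8-N1 drops to a single bond. The reacting atoms form a ring of six atoms at the transition state.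

What might one expect from these structures? The forecaster reasoned that the methoxy group would make C5 the most nucleophilic carbon of the furan. It thought that C8 would be the electrophilic end of the imine. The forecaster judged that C5 with C8 would be the matched pairing, and that both ortho paths should have the higher barriers. In the meta paths the pyridine ring was expected to make attractive contact over C9 and C7, which should put endo below exo. In the ortho paths the endo pyridine ring would press against the methoxy group on C3, so exo should come below endo.

A word on the energies: energies are given in electronic energy at ωB97M-V/def2-TZVP//B3LYP-D3(BJ)/def2-SVP in the gas phase and a barrier is counted from the separated molecules, unless something else is named. The blind forecast that the barriers would rise in the order the endo meta path, the exo meta path, the exo ortho path and the endo ortho path does not hold: in rising order of the barrier in electronic energy above the separated molecules at ωB97M-V/def2-TZVP//B3LYP-D3(BJ)/def2-SVP in the gas phase: the exo meta path, 21.6 kcal/mol; the endo meta path, 25.7 kcal/mol; the exo ortho path, 27.0 kcal/mol; the endo ortho path, 29.5 kcal/mol.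

Now to the transition states themselves. The bond orders are of Wiberg's kind, in the IAO basis and the charges are IAO charges, at B3LYP-D3(BJ)/def2-SVP. The transition state is central in all four paths. How far have the new bonds come? The two forming bonds have made 49% of their change in bond order on average at the transition state of the endo meta path, and the two forming bonds have made 49% of their change in bond order on average at the transition state of the exo meta path. For the ortho pairing, the two forming bonds have made 48% of their change in bond order on average at the transition state of the endo ortho path, and the two forming bonds have made 49% of their change in bond order on average at the transition state of the exo ortho path. A second question is how evenly the two new bonds share that change. In rising order of the synchronicity at the transition state: the exo ortho path, 0.68; the endo ortho path, 0.80, and the endo meta path, 0.82, about the same; the exo meta path, 0.99. In the ortho pairing, C5-N1 is further along than C3-C8 at the transition state of the exo ortho path, and at the transition state of the endo ortho path, C5-N1 is further along than C3-C8.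

Back to the barriers, pair by pair. Compare the two meta paths. The exo meta path is favoured over the endo meta path, of the paths computed: the barrier in electronic energy above the separated molecules at ωB97M-V/def2-TZVP//B3LYP-D3(BJ)/def2-SVP in the gas phase of the endo meta path lies 4.1 kcal/mol above that of the exo meta path. Compare the two exo paths: the barrier in electronic energy above the separated molecules at ωB97M-V/def2-TZVP//B3LYP-D3(BJ)/def2-SVP in the gas phase of the exo meta path lies 5.4 kcal/mol below that of the exo ortho path. Over all four paths, the series covers a range of 7.9 kcal/mol between the lowest and the highest value of the barrier in electronic energy above the separated molecules at ωB97M-V/def2-TZVP//B3LYP-D3(BJ)/def2-SVP in the gas phase in the series.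

The products can be set side by side as well. In rising order of the reaction energy in electronic energy between the separate, relaxed molecules of the two sides at ωB97M-V/def2-TZVP//B3LYP-D3(BJ)/def2-SVP in the gas phase: the exo meta path, -8.7 kcal/mol; the endo meta path, -5.8 kcal/mol, and the endo ortho path, -5.7 kcal/mol, about the same; the exo ortho path, -4.5 kcal/mol. Does the reaction energy go along with the barrier here? Among the four paths, in four of the five pairs that differ in both, the lower barrier in electronic energy above the separated molecules at ωB97M-V/def2-TZVP//B3LYP-D3(BJ)/def2-SVP in the gas phase goes with the lower reaction energy between the separate, relaxed molecules of the two sides, in the other one with the higher; in one further pair the barrier differs though the reaction energy does not.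

Now the charges at the transition state. In rising order of the charge on C8 at the transition state: the exo ortho path, -0.09 e, and the endo ortho path, -0.07 e, about the same; the exo meta path, -0.02 e, and the endo meta path, -0.01 e, about the same. Does the charge on C8 at the transition state go along with the barrier? Among the four paths, in every pair that differs in both, the lower barrier in electronic energy above the separated molecules at ωB97M-V/def2-TZVP//B3LYP-D3(BJ)/def2-SVP in the gas phase goes with the less negative charge on C8 at the transition state; in two further pairs the barrier differs though that charge does not.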